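In `c1ccc([N+:2](=[CH2:4])[O-:8])cc1.C/[CH:9]=[CH:1]\C=O>>C[C@@H:9]1[CH2:4][N:2](c2ccccc2)[O:8][C@@H:1]1C=O` the molecule `c1ccc([N+:2](=[CH2:4])[O-:8])cc1` carries a phenyl group on N2 and only hydrogen on C4, and its two ends, C4 and O8, meet the alkene `C/[CH:9]=[CH:1]\C=O`. That alkene has a methyl group on C9 and a formyl group on C1. C4-C9 and O8-C1 form, C9-C1 drops to a single bond, C4-N2 drops to a single bond, and the product ring holds five atoms. The second member starts from the same molecule and the alkene `C/[CH:9]=[CH:1]\[N+](=O)[O-]`, in which a nitro group stands on C1 in place of the formyl group. The group that varies therefore sits directly on an atom that receives a new bond, while the methyl group on C9 and the whole of the other molecule stay as they were.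

The forecaster reasoned that the nitro group would pull electron density from the alkene more strongly than the formyl group. It expected the nitro group to make C9 more electrophilic and to stabilize the charge on C1 as O8 approached. The forecaster concluded that the nitro member should have the lower barrier, and it guessed a definite size for the gap.

Unless something else is named, an energy here is an electronic energy at ωB97M-V/def2-TZVP on geometries from B3LYP-D3(BJ)/def2-SVP in the gas phase and a barrier is counted from the separated molecules. The ordering of the two barriers: the blind forecast that the nitro member would have the lower barrier does not hold: the barrier in electronic energy above the separated molecules at ωB97M-V/def2-TZVP//B3LYP-D3(BJ)/def2-SVP in the gas phase for the formyl member, 6.6 kcal/mol, is lower than that for the nitro member, 8.0 kcal/mol. The blind forecast of 3.0 kcal/mol for the gap by which the nitro member would lie below the other, both barriers taken in electronic energy above the separated molecules at ωB97M-V/def2-TZVP//B3LYP-D3(BJ)/def2-SVP in the gas phase, came out 4.4 kcal/mol too large. The barrier in electronic energy above the separated molecules at ωB97M-V/def2-TZVP//B3LYP-D3(BJ)/def2-SVP in the gas phase of the nitro member lies 1.4 kcal/mol above that of the formyl member.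

The discussion can now turn to the two transition states. Bond orders are Wiberg bond orders in the IAO basis and charges are IAO charges, at B3LYP-D3(BJ)/def2-SVP. The varied group stands on C1. The first bond to ask about is therefore the one that closes on that atom. O8-C1 at the transition state of the nitro member, 2.23 Å, is shorter than that bond at the transition state of the formyl member, 2.34 Å. Turning to C4-C9, C4 and O8, the two members are about the same in the C4-C9 distance, the charge on C4 and the charge on O8, all at the transition state. The two new bonds of each member can also be set against each other. At the transition state of the formyl member, O8-C1 is less advanced than C4-C9. Likewise, at the transition state of the nitro member, O8-C1 is less advanced than C4-C9. On the position along the path, the transition state is early in both members.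

The two alkene carbons remain to be examined. At C1, the charge on C1 at the transition state of the formyl member, -0.16 e, is more negative than that at the transition state of the nitro member, -0.07 e. At C9, the charge on C9 at the transition state of the formyl member, -0.09 e, is more positive than that at the transition state of the nitro member, -0.12 e. For the step as a whole, the reaction energy in electronic energy between the separate, relaxed molecules of the two sides at ωB97M-V/def2-TZVP//B3LYP-D3(BJ)/def2-SVP in the gas phase for the formyl member, -35.3 kcal/mol, is higher than that for the nitro member, -42.2 kcal/mol.

Does the O8-C1 distance at the transition state go along with the barrier here?

In this pair the lower barrier in electronic energy above the separated molecules at ωB97M-V/def2-TZVP//B3LYP-D3(BJ)/def2-SVP in the gas phase goes with the longer O8-C1 distance at the transition state.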